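`N#C[C:7]1=[CH:6]C[CH:3]=[CH:8]1.FC(F)(F)[CH:1]=[O:4]`

Two bonds have to be made: C3-C1 forms and C6-O4 forms, and no bond of the drawn structures is broken outright. The partners are the cyano-substituted cyclopentadiene `N#C[C:7]1=[CH:6]C[CH:3]=[CH:8]1` and the trifluoromethyl aldehyde `FC(F)(F)[CH:1]=[O:4]`. In the diene, C3 and C6 are the two ends of the conjugated carbon chain, and C7, which carries the cyano group, stands next to C6. The double bond C3-C8 drops to a single bond, and so does C7-C6. The bond C8-C7 rises to a double bond. The carbonyl bond C1-O4 drops to a single bond. The product `N#C[C:7]1=[CH:8][C@@H:3]2C[C@H:6]1[O:4][C@H:1]2C(F)(F)F` is bicyclic, with O4 bound to C6 and the trifluoromethyl-bearing C1 bound to C3. At the saddle point the reacting atoms form a ring of six atoms, and the arrangement is exo. The saddle point and the minima on both sides were optimised at B3LYP-D3(BJ)/def2-SVP in the gas phase; every other level enters as a single point on those structures. How high is the barrier at the level of the geometries, and what does each of the other levels give for it? For the energies a convention is needed: the level is B3LYP-D3(BJ)/def2-SVP in the gas phase and the energies are given in electronic energy, unless something else is named; a barrier is counted from the separated molecules. With the geometry's own level the calculation finds a 10.3 kcal/mol barrier in electronic energy above the separated molecules at B3LYP-D3(BJ)/def2-SVP in the gas phase. The product side is described by a reaction energy in electronic energy between the separate, relaxed molecules of the two sides at B3LYP-D3(BJ)/def2-SVP in the gas phase that comes to -18.6 kcal/mol. Keeping the name of the functional and changing the basis set yields a 15.2 kcal/mol barrier in electronic energy above the separated molecules at B3LYP-D3(BJ)/def2-TZVP//B3LYP-D3(BJ)/def2-SVP in the gas phase. As for the shift, set against B3LYP-D3(BJ)/def2-SVP, B3LYP-D3(BJ)/def2-TZVP//B3LYP-D3(BJ)/def2-SVP raises the barrier, counted from the separated molecules, by 4.9 kcal/mol, both in electronic energy in the gas phase. The reaction energy there is a reaction energy in electronic energy between the separate, relaxed molecules of the two sides at B3LYP-D3(BJ)/def2-TZVP//B3LYP-D3(BJ)/def2-SVP in the gas phase that comes to -11.3 kcal/mol. Next in the series comes a 7.5 kcal/mol barrier in electronic energy above the separated molecules at PBE0-D3(BJ)/def2-SVP//B3LYP-D3(BJ)/def2-SVP in the gas phase. Here, set against B3LYP-D3(BJ)/def2-SVP, PBE0-D3(BJ)/def2-SVP//B3LYP-D3(BJ)/def2-SVP lowers the barrier, counted from the separated molecules, by 2.8 kcal/mol, both in electronic energy in the gas phase. Its companion for the two sides is a reaction energy in electronic energy between the separate, relaxed molecules of the two sides at PBE0-D3(BJ)/def2-SVP//B3LYP-D3(BJ)/def2-SVP in the gas phase that comes to -27.2 kcal/mol. The fourth level gives an 11.3 kcal/mol barrier in electronic energy above the separated molecules at PBE0-D3(BJ)/def2-TZVP//B3LYP-D3(BJ)/def2-SVP in the gas phase. In this case, set against B3LYP-D3(BJ)/def2-SVP, PBE0-D3(BJ)/def2-TZVP//B3LYP-D3(BJ)/def2-SVP raises the barrier, counted from the separated molecules, by 1.1 kcal/mol, both in electronic energy in the gas phase. The corresponding single points on the minima lead to a reaction energy in electronic energy between the separate, relaxed molecules of the two sides at PBE0-D3(BJ)/def2-TZVP//B3LYP-D3(BJ)/def2-SVP in the gas phase that comes to -21.6 kcal/mol. What remains is a 13.2 kcal/mol barrier in electronic energy above the separated molecules at ωB97X-D/def2-SVP//B3LYP-D3(BJ)/def2-SVP in the gas phase. For this level, set against B3LYP-D3(BJ)/def2-SVP, ωB97X-D/def2-SVP//B3LYP-D3(BJ)/def2-SVP raises the barrier, counted from the separated molecules, by 3.0 kcal/mol, both in electronic energy in the gas phase. The series closes with a reaction energy in electronic energy between the separate, relaxed molecules of the two sides at ωB97X-D/def2-SVP//B3LYP-D3(BJ)/def2-SVP in the gas phase that comes to -23.1 kcal/mol.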